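In the diene `[CH2:1]=[CH:8][C:7](=[CH2:4])Cl` a chlorine atom sits on C7, an inner carbon of the four-carbon chain, while the chain ends C1 and C4 are plain methylene groups. In the partner `O=C1C=CC(=O)[C:3](F)=[CH:5]1` the reacting double bond joins C5, which bears a hydrogen, and C3, which bears a fluorine; each of these carbons stands next to a carbonyl group of the six-membered ring. The new bonds are C1-C5 and C4-C3, and the product `O=C1C=CC(=O)[C@@:3]2(F)[CH2:4][C:7](Cl)=[CH:8][CH2:1][C@@H:5]12` has a second six-membered ring fused to the old one, with C3 now carrying four non-hydrogen neighbours. The reacting atoms form a ring of six at the endo transition state.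

From the structures one would expect the two carbonyl groups to draw electron density from the reacting double bond and make the climb easier. The forecaster reasoned that the fluorine on C3 pulls and gives back electron density at once and should dampen this help slightly. The forecaster judged the chlorine on C7 to be a mild brake on the diene that would stay remote from the new bonds. For the reaction energy, the forecaster expected a strong release from turning two pi bonds into two sigma bonds. It reasoned that lost conjugation in the quinone ring and the fluorinated quaternary centre would take something away from that release.

For the energies that come next, the level is ωB97M-V/def2-TZVP//B3LYP-D3(BJ)/def2-SVP in the gas phase and the energies are given in electronic energy, unless something else is named; a barrier is counted from the separated molecules. The saddle point then stands at a barrier of 15.6 kcal/mol in electronic energy above the separated molecules at ωB97M-V/def2-TZVP//B3LYP-D3(BJ)/def2-SVP in the gas phase. On the height of the climb: the blind forecast of 16.0 kcal/mol for the barrier in electronic energy above the separated molecules at ωB97M-V/def2-TZVP//B3LYP-D3(BJ)/def2-SVP in the gas phase came out 0.4 kcal/mol too high, which counts as a hit. The two sides of the step are separated by a reaction energy of -46.7 kcal/mol in electronic energy between the separate, relaxed molecules of the two sides at ωB97M-V/def2-TZVP//B3LYP-D3(BJ)/def2-SVP in the gas phase. The blind forecast of -33.0 kcal/mol for the reaction energy in electronic energy between the separate, relaxed molecules of the two sides at ωB97M-V/def2-TZVP//B3LYP-D3(BJ)/def2-SVP in the gas phase came out 13.7 kcal/mol too high.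

The same saddle point carries other values once the level is varied on fixed geometries: with the saddle point and the minima on both sides kept as optimised at B3LYP-D3(BJ)/def2-SVP, the barrier in electronic energy above the separated molecules in the gas phase comes to 8.7 kcal/mol at B3LYP-D3(BJ)/def2-SVP, 21.3 kcal/mol at B3LYP/6-31G(d), 12.8 kcal/mol at B3LYP-D3(BJ)/def2-TZVP, 11.6 kcal/mol at M06-2X/6-31G(d) and 15.6 kcal/mol at ωB97M-V/def2-TZVP. Against the geometry's own level, going from B3LYP-D3(BJ)/def2-SVP to B3LYP-D3(BJ)/def2-TZVP//B3LYP-D3(BJ)/def2-SVP, in electronic energy in the gas phase, raises the barrier, counted from the separated molecules, by 4.1 kcal/mol. With another functional, going from B3LYP-D3(BJ)/def2-SVP to M06-2X/6-31G(d)//B3LYP-D3(BJ)/def2-SVP, in electronic energy in the gas phase, raises the barrier, counted from the separated molecules, by 2.9 kcal/mol. Finally, going from B3LYP-D3(BJ)/def2-SVP to B3LYP/6-31G(d)//B3LYP-D3(BJ)/def2-SVP, in electronic energy in the gas phase, raises the barrier, counted from the separated molecules, by 12.6 kcal/mol.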